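`C[C:9]#[N+:7][CH-:6][C:2](Oc1ccccc1)=[C:1](C)[CH3:10]`

Both reactions move one hydrogen along the same chain of atoms. H10 leaves C10, a methyl carbon on C1, and arrives at C9, the carbon triple-bonded to the cationic N7. C1 carries a second methyl group and C9 a methyl group of its own, in both reactions alike. The phenoxy member is drawn as `C[C:9]#[N+:7][CH-:6][C:2](Oc1ccccc1)=[C:1](C)[CH3:10]>>C/[CH:9]=[N:7]/[CH:6]=[C:2](/Oc1ccccc1)[C:1](C)=[CH2:10]`, and the difluoromethyl member as `C[C:9]#[N+:7][CH-:6][C:2](C(F)F)=[C:1](C)[CH3:10]>>C/[CH:9]=[N:7]/[CH:6]=[C:2](/C(F)F)[C:1](C)=[CH2:10]`. In each, H10-C9 forms and H10-C10 breaks in the same step. Along the chain, C10-C1 rises to a double bond, C2-C6 rises to a double bond, C1-C2 drops to a single bond, and N7-C9 drops from a triple to a double bond.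

One thing differs: the group on C2, a phenoxy group bound through oxygen in one member and a difluoromethyl group bound through carbon in the other. C2 is neither the atom that H10 leaves nor the atom that it reaches. It stands inside the chain, joined to C1 and C6, two bonds from C10 and three from C9. Does a change at this position reach the barrier? Does it reach the two bonds to H10?

For the energies, what follows is electronic energy at ωB97M-V/def2-TZVP on geometries from B3LYP-D3(BJ)/def2-SVP in the gas phase, with each barrier counted from the reactant at its lowest located minimum, wherever nothing else is named. From the phenoxy member to the difluoromethyl member the barrier in electronic energy above the reactant at its lowest located minimum at ωB97M-V/def2-TZVP//B3LYP-D3(BJ)/def2-SVP in the gas phase goes down by 3.8 kcal/mol, from 15.9 kcal/mol to 12.1 kcal/mol.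

Now the transition states, for which the bond orders are of Wiberg's kind, in the IAO basis, at B3LYP-D3(BJ)/def2-SVP. Start at H10-C10, then take H10-C9: how long is each, and how far has each come? In the optimised structure, H10-C10 at the transition state of the phenoxy member, 1.29 Å, is shorter than H10-C9, 1.45 Å. On progress, H10-C10 and H10-C9 are about equally far along at the transition state of the phenoxy member. The second member gives the same two readings: H10-C10 at the transition state of the difluoromethyl member, 1.29 Å, is shorter than H10-C9, 1.46 Å, and at the transition state of the difluoromethyl member, H10-C10 and H10-C9 are about equally far along. Set side by side, the two members are about the same in the H10-C9 distance, the H10-C10 distance, the mean share of their change in bond order that the two forming and breaking bonds have made and the synchronicity, all at the transition state.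

Where does each member end once H10 has settled on C9? For the two products, the reaction energy in electronic energy between the reactant and the product, each at its lowest located minimum at ωB97M-V/def2-TZVP//B3LYP-D3(BJ)/def2-SVP in the gas phase for the phenoxy member, -25.8 kcal/mol, is higher than that for the difluoromethyl member, -28.1 kcal/mol. A second pair of barriers stands beside the first: the barrier in electronic energy above the reactant at its lowest located minimum at B3LYP-D3(BJ)/def2-SVP in the gas phase for the phenoxy member, 13.4 kcal/mol, is higher than that for the difluoromethyl member, 10.1 kcal/mol.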